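Before any number is worth asking for, it has to be clear what sits where. The reactant is `[H]/N=[C:4](C)\[C:8]([OH:6])=[C:7](/O)C=C`. C4 is the imine carbon: it carries a methyl group, is doubly bonded to a nitrogen that bears a hydrogen, and is singly bonded to C8. C8 carries the hydroxyl oxygen O6 and is drawn with a double bond to C7. C7 has a hydroxyl group of its own and a vinyl group. The product is `[H]/N=[C:4](/C)[C:7](O)(C=C)/[C-:8]=[O+:6]\[H]`. There C4, still with its methyl group and its imine nitrogen, is attached to C7. C7 now has four single bonds as drawn, to C4, to its hydroxyl oxygen, to the vinyl group and to C8. C8 keeps only C7 and O6 as neighbours, and it is drawn with a negative formal charge next to a positive one on O6.

So the whole imine unit moves from one carbon to the neighbouring one. C7-C4 forms and C8-C4 breaks. In the drawn structures C8-C7 drops to a single bond and C8-O6 rises to a double bond. The three reacting carbons, C4, C7 and C8, make up a ring of three atoms at the transition state.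

What has to be known? How do the two bonds of C4 stand while it passes from C8 to C7? Where on the path does the transition state lie? How high is the barrier? And is there one stage or are there several?

Two conventions come before anything else. For the bonds, charges are IAO charges and bond orders are Wiberg bond orders in the IAO basis. For the energies, unless something else is named, an energy here is an electronic energy at B3LYP-D3(BJ)/def2-SVP in the gas phase, and a barrier is counted from the minimum at the reactant end of the path.

The question of stages can be taken at once: the path has a single stage.

Now to the path itself. The thing to look at in the migrating carbon is its pair of contacts, the one to C8 and the one to C7, and a point in the middle of the stretch is a good place to check both. The calculation gives that 49% into the stretch of the path in which the bonds change, the electronic energy at B3LYP-D3(BJ)/def2-SVP in the gas phase stands at 72.5 kcal/mol above the minimum at the reactant end of the path; C7-C4 is 1.84 Å long (bond order 0.48), C8-C4 is 1.84 Å long (0.51). On each bond separately, C7-C4 is half changed at 49% of the stretch of the path in which the bonds change, and C8-C4 is half changed at 49% of that stretch.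

Is this point the top of the profile? According to the calculation, the transition state comes at 55% of that stretch. Judged by how far the bond changes have come, the transition state is late.

Next, a point beyond the saddle, where the same two distances and the energy are worth reading again. The calculation gives that 75% into the stretch of the path in which the bonds change, the electronic energy at B3LYP-D3(BJ)/def2-SVP in the gas phase stands at 68.2 kcal/mol above the minimum at the reactant end of the path; C7-C4 is 1.65 Å long (bond order 0.78), C8-C4 is 2.13 Å long (0.13).

That leaves the height. For the path as followed, the calculation gives a barrier of 73.3 kcal/mol in electronic energy above the minimum at the reactant end of the path at B3LYP-D3(BJ)/def2-SVP in the gas phase. A sceptic asks what a second functional makes of the same geometries, and the calculation then gives a barrier of 68.7 kcal/mol in electronic energy above the minimum at the reactant end of the path at ωB97M-V/def2-TZVP//B3LYP-D3(BJ)/def2-SVP in the gas phase.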